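Which bonds change in this step, and how high is its barrier?

Begin with the groups on the reacting atoms, as drawn in `C/[N+:7]([CH2-:9])=[CH:4]/C#N.C[C:2](C)=[CH2:5]>>C[N:7]1[CH2:9][C:2](C)(C)[CH2:5][C@@H:4]1C#N`. The ylide carries a cyano group and one hydrogen on C4 and a methyl group on N7, and C9 is an unsubstituted methylene end. The alkene carries two methyl groups on C2, and C5 is an unsubstituted methylene end.

As drawn, from left to right, this step is a 1,3-dipolar cycloaddition of an azomethine ylide to an alkene.

Now take each molecule in turn. In the ylide, N7 holds the formal positive charge, and C9, bonded to it, holds the formal negative charge. C4 is doubly bonded to N7. The three-atom unit of the ylide runs C9, N7, C4, with a carbon at each end. The alkene offers C2 and C5, joined by a double bond, and its two ends differ as drawn: C2 bears no hydrogen, and C5 bears two.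

Two bonds form between the molecules. C4-C5 forms, joining the carbon with the cyano group to the methylene end of the alkene. C9-C2 forms, joining the methylene end of the ylide to the carbon with the two methyl groups. C5-C2 drops to a single bond, and so does C4-N7. All the atoms of both molecules end up in one product.

The product is a five-membered ring of one nitrogen and four carbons. In it, N7 is a neutral ring nitrogen with its methyl group, C4 is a stereocentre bearing the cyano group and one hydrogen, C2 bears two methyl groups and two ring bonds to carbon, and C9 and C5 are ring methylene groups.

Barriers from the separated molecules, in electronic energy, in the gas phase, on geometries optimised at B3LYP-D3(BJ)/def2-SVP. This step's barrier reads 2.9 kcal/mol at B3LYP-D3(BJ)/def2-SVP and 6.1 kcal/mol at ωB97M-V/def2-TZVP, a move by +3.2 kcal/mol. Among the 61 steps of its class computed alike the median move is +3.5 kcal/mol; between +2.9 kcal/mol and +4.7 kcal/mol lie eight of ten: this step lies inside that span. A next step of this class computed alike: its barrier at B3LYP-D3(BJ)/def2-SVP plus the class's median, give or take 1.2 kcal/mol, is what to expect at ωB97M-V/def2-TZVP: it held in eight of ten or more of these steps. This step's own sum, 6.4 kcal/mol, misses its barrier at ωB97M-V/def2-TZVP by 0.3 kcal/mol: within the allowance; without the median added the miss is 3.2 kcal/mol; this step is one of the 61 steps counted.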